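`CO/C=C(C(=O)OC)/[CH:5]=[CH:3]\[CH:4]=[CH:2]/[CH3:6]`

The methyl carbon C6 carries H6 and stands at one end of a chain of five carbons, C6, C2, C4, C3 and C5. At the other end, C5 is bonded to an alkene carbon that bears an ester group. The second carbon of that alkene bears a methoxy group. The step as drawn is `CO/C=C(C(=O)OC)/[CH:5]=[CH:3]\[CH:4]=[CH:2]/[CH3:6]>>CO/C=C(\C(=O)OC)[CH2:5]/[CH:3]=[CH:4]\[CH:2]=[CH2:6]`.

The step drawn here, read from left to right, is a [1,5]-sigmatropic hydrogen shift.

Which bonds change can be read off the drawing. H6-C5 forms and H6-C6 breaks. C3-C5 drops to a single bond, and so does C2-C4. C6-C2 rises to a double bond, and so does C4-C3. On the right-hand side, C5 carries the former H6 and stands saturated between C3 and the alkene carbon with the ester group, while C6 has become a methylene end.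

The forecaster reasoned that a migrating hydrogen of this kind would stay roughly midway between the carbon it leaves and the carbon it reaches, and that the transition state would be central. The forecaster pictured the breaking of H6-C6 and the forming of H6-C5 as a single event in which neither bond would lead. It expected the two bonds to change together and the path to run in one stage with no intermediate. The forecaster judged that the barrier would be set by the weakening of a carbon-hydrogen bond at the saddle point, and that the methoxy group on the neighbouring alkene would give only slight help.

Now the path itself, from the reactant end onward. What follows is electronic energy at B3LYP-D3(BJ)/def2-SVP in the gas phase wherever nothing else is named, with each barrier counted from the minimum at the reactant end of the path. By bond order is meant the Wiberg bond order in the IAO basis. The atoms to watch on the climb are H6, C6 and C5: at 24% of the stretch of the path in which the bonds change the electronic energy at B3LYP-D3(BJ)/def2-SVP in the gas phase is 24.3 kcal/mol above the minimum at the reactant end of the path, with H6-C5 at 1.85 Å (bond order 0.10), H6-C6 at 1.13 Å (0.83).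

Where does the transition state lie on the way from C6 to C5? The transition state comes at 50% of the stretch of the path in which the bonds change. The blind forecast that the transition state would be central holds: the two forming and breaking bonds have made 50% of their change in bond order at the transition state, on average: by that measure (under 40% early, over 60% late) it is central; where it lies on the way, in per cent of the stretch, is another measure.

How do the two bonds at H6 stand against each other? At the transition state, H6-C6 and H6-C5 are about equally far along. H6-C6 reaches half of its change at 50% of the stretch of the path in which the bonds change, and H6-C5 reaches half of its change at 51% of that stretch. The sequence of the two: the blind forecast that the two bonds would change together along the path is left without a verdict here.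

Does the change at C6 and C5 run in one stage? The forecast that the path would run in one stage holds: along the path the bonds change in one stage.

How high does H6 have to climb on its way from C6 to C5? The calculation gives a 39.4 kcal/mol barrier in electronic energy above the minimum at the reactant end of the path at ωB97M-V/def2-TZVP//B3LYP-D3(BJ)/def2-SVP in the gas phase. Beside it stands a 35.8 kcal/mol barrier in electronic energy above the minimum at the reactant end of the path at B3LYP-D3(BJ)/def2-SVP in the gas phase. The blind forecast of 34.0 kcal/mol for the barrier in electronic energy above the minimum at the reactant end of the path at B3LYP-D3(BJ)/def2-SVP in the gas phase was 1.8 kcal/mol too low, which counts as a hit.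

The bond to look at next is H6-C5, now with H6 on the side of C5: at 97% of the stretch of the path in which the bonds change the electronic energy at B3LYP-D3(BJ)/def2-SVP in the gas phase is 16.9 kcal/mol above the minimum at the reactant end of the path, with H6-C5 at 1.11 Å (bond order 0.87), H6-C6 at 2.03 Å (0.05).

The point at 97% of that stretch is not the path's end: its energy stands 12.5 kcal/mol above the minimum at the product end of the path. The step as a whole has a reaction energy of 4.4 kcal/mol in electronic energy between the minima at the two ends of the path at B3LYP-D3(BJ)/def2-SVP in the gas phase.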